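When formaldehyde adds across a chlorinated cyclohexadiene, which end of the diene takes the oxygen? Keep that question in front of you while we read the structures.

The ring is `Cl[C:2]1=[CH:8]CC[CH:5]=[CH:9]1`, a six-membered ring in which C2 bears the chlorine. The conjugated chain runs C8, C2, C9, C5. Its two ends are C8 and C5, and you can see that they are different: C8 is bonded to the carbon that carries chlorine, C5 is bonded to C9, which carries only hydrogen. The other molecule is `[CH2:7]=[O:6]`, with a carbon end C7 and an oxygen end O6.

What are the two ways of joining them? On path 2 the bonds C5-C7 and C8-O6 form, and you arrive at `Cl[C:2]1=[CH:9][C@@H:5]2CC[C@H:8]1[O:6][CH2:7]2`. On path 1 the partners are turned round: C8-C7 and C5-O6 form, giving `Cl[C:2]1=[CH:9][C@H:5]2CC[C@@H:8]1[CH2:7][O:6]2`. In both products the double bond of the ring stands between C2 and C9, and C2-C8, C5-C9 and C7-O6 drop to single bonds. The fork is purely a matter of orientation. Two things are open, then. How high is each barrier? And how do the two new bonds share the work at each saddle point?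

Before we look inside the transition states, one convention: bond orders are Wiberg bond orders in the IAO basis and charges are IAO charges, at B3LYP-D3(BJ)/def2-SVP. Start with what the two have in common, and get it out of the way: the two paths are about the same in the mean share of their change in bond order that the two forming bonds have made, the charge on C7 and the charge on O6, all at the transition state. Now look at the ends of the diene. At the carbon that bonds to C7, the analysis of path 2 shows a charge of -0.12 e on C5 at the transition state of path 2, and at the carbon that bonds to O6 it shows a charge of 0.00 e on C8. Turn to path 1 and you find a charge of -0.14 e on C8 at the transition state of path 1 next to a charge of 0.02 e on C5.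

Do the two new bonds of path 1 move evenly? In the computed structure, at the transition state of path 1, C8-C7 is further along than C5-O6. How evenly do all the changing bonds move, one path against the other? As a single index, the synchronicity at the transition state of path 1, 0.76, is smaller than that at the transition state of path 2, 0.83.

Now we need energies, and a second convention: unless something else is named, an energy here is an electronic energy at ωB97M-V/def2-TZVP on geometries from B3LYP-D3(BJ)/def2-SVP in the gas phase, and a barrier is counted from the separated molecules. Do the products tell the paths apart? On that point, the reaction energy in electronic energy between the separate, relaxed molecules of the two sides at ωB97M-V/def2-TZVP//B3LYP-D3(BJ)/def2-SVP in the gas phase on path 1, -25.3 kcal/mol, and that on path 2, -24.9 kcal/mol, are about the same. What about the barriers from the common zero? Here the calculation finds that going from path 1 to path 2 raises the barrier in electronic energy above the separated molecules at ωB97M-V/def2-TZVP//B3LYP-D3(BJ)/def2-SVP in the gas phase by 2.6 kcal/mol, from 19.1 kcal/mol to 21.7 kcal/mol. You may ask what the level of the geometries itself says; there, the barrier in electronic energy above the separated molecules at B3LYP-D3(BJ)/def2-SVP in the gas phase on path 1, 13.5 kcal/mol, is lower than that on path 2, 16.3 kcal/mol. That brings us back to the opening question about where the oxygen goes: path 1 is favoured over path 2, of the paths computed.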